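In `COC(=O)[C:6]([C:9](C(=O)N(C)C)=[CH2:1])=[N+:2]=[N-:8]>>COC(=O)[C:6]1=[C:9](C(=O)N(C)C)[CH2:1][N:8]=[N:2]1`, the one bond that has to be made is C1-N8, and no bond has to be broken. The step drawn here, read from left to right, is a 1,5-electrocyclisation of a vinyldiazo compound to a 3H-pyrazole. The reactant is `[CH2:1]=[C:9](C(=O)N(C)C)[C:6](=[N+:2]=[N-:8])C(=O)OC`, and its reacting atoms form an open chain of five: C1, C9, C6, N2 and N8. At one end stands C1, a methylene carbon doubly bound to C9. C9 carries the dimethylamide group and is singly bound to C6. C6 carries the ester group and is the diazo carbon, doubly bound to N2, which is in turn doubly bound to the terminal nitrogen N8; the formal charges are plus on N2 and minus on N8. The product is `COC(=O)[C:6]1=[C:9](C(=O)N(C)C)[CH2:1][N:8]=[N:2]1`. Its new C1-N8 bond closes a five-membered ring that has no formal charges. C1-C9 drops to a single bond, which leaves C1 as a ring methylene between C9 and N8. C9-C6 rises to a double bond, with the amide and ester groups on its two carbons. N2 now has a single bond to C6 and a double bond to N8. On geometries from B3LYP-D3(BJ)/def2-SVP throughout: electronic energies in the gas phase, with barriers from the reactant at its lowest located minimum. -3.8 kcal/mol: by so much this step's barrier moves from M06-2X/def2-TZVP, 31.0 kcal/mol, to ωB97M-V/def2-TZVP, 27.2 kcal/mol. That move has a median of -3.4 kcal/mol in its class (65 steps computed alike) and runs from -3.8 kcal/mol to -3.0 kcal/mol in eight of ten: this step lies at the lower edge of that span. In eight of ten or more of these steps the class's median, added to the barrier at M06-2X/def2-TZVP, gave the barrier at ωB97M-V/def2-TZVP to within 0.4 kcal/mol: on a next step of the class computed alike allow for that much. With nothing added this step's barriers at M06-2X/def2-TZVP and at ωB97M-V/def2-TZVP lie 3.8 kcal/mol apart; once the median is added the distance is 0.4 kcal/mol (the sum: 27.6 kcal/mol): within the allowance. This step is one of the 65 steps counted.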